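What sits at the reacting atoms? In `COC[S:6]C` the sulfur S6 carries two carbon groups, a methyl group and a methoxymethyl group. The ether oxygen of the methoxymethyl group stands one carbon away from S6, and S6 itself has no bond to oxygen as drawn.

And on the other partner? In `Fc1c(F)c(F)c([C:4](=[O:8])[O:1][OH:9])c(F)c1F` the carbonyl carbon C4 holds a double bond to O8 and a single bond to O1, and its third bond goes to a ring carbon. That ring has six carbons, and the other five carbons each bear a fluorine atom. O1 is joined to O9, and O9 bears H9, the one hydrogen of this molecule.

What is drawn to happen? The reaction is `COC[S:6]C.Fc1c(F)c(F)c([C:4](=[O:8])[O:1][OH:9])c(F)c1F>>COC[S@@:6](C)=[O:9].Fc1c(F)c(F)c([C:4]([OH:8])=[O:1])c(F)c1F`.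

As drawn, from left to right, this step is an oxidation of a sulfide or thiophene at sulfur by a peracid.

Which bonds break? Two do, and both are at O9: O9-O1 and O9-H9. Neither of the two atoms drawn on O9 in the reactant stays bonded to it.

What is new at sulfur? S6-O9 forms, and S6 now bears three groups: the methyl group, the methoxymethyl group and O9, drawn with a double bond. The configuration at S6 is drawn as defined.

What is new at the other end? H9-O8 forms in the same step, so the hydrogen ends on the former carbonyl oxygen. O1-C4 rises to a double bond and C4-O8 drops to a single bond, and C4 now carries a carboxylic acid group on the same fluorinated ring.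

The geometries come from B3LYP-D3(BJ)/def2-SVP; the barriers, electronic energies in the gas phase, count from the separated molecules.

-3.0 kcal/mol: by so much this step's barrier moves from M06-2X/def2-TZVP, 16.4 kcal/mol, to ωB97M-V/def2-TZVP, 13.4 kcal/mol.

Of its class 68 steps are computed alike: for them that move has a median of -3.1 kcal/mol, and eight of ten lie between -3.6 kcal/mol and -2.9 kcal/mol: this step lies inside that span.

The barrier at M06-2X/def2-TZVP with the class's median added came within 0.5 kcal/mol of the barrier at ωB97M-V/def2-TZVP in eight of ten or more of these steps: allow for as much on a next step of the class.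

On this step itself 16.4 kcal/mol with the median added gives 13.3 kcal/mol, 0.1 kcal/mol from the 13.4 kcal/mol at ωB97M-V/def2-TZVP: within that allowance; with nothing added the two barriers lie 3.0 kcal/mol apart; this step is one of the 68 steps counted.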